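We start with the reactant side as drawn, `C/[C:3](N)=[C:5](\C)C[C:4]#[N:9]>>C[C:3]1(N)[N:9]=[C:4]2C[C:5]21C`. An open chain carries an amino group and a methyl group on one alkene carbon, a methyl group on the other, and from that second carbon a methylene link runs to a cyano group. Two bonds form, C5-C4 and C3-N9, and the product is bicyclic.

Reactant end of the path, transition state, product end: in that order, the labelled atoms' IAO charges, at B3LYP-D3(BJ)/def2-SVP, in e: C5 -0.08, -0.12, -0.07; C3 0.12, 0.31, 0.27; N9 -0.25, -0.48, -0.38; C4 0.12, 0.16, 0.13.

N9 is the nitrogen of the cyano group, terminal in the chain and a ring member in the product, and at the transition state N9 is more negative than at the reactant end of the path, by 0.23 e, and than at the product end, by 0.10 e. C3 is the alkene carbon that bears the amino group and a methyl group, and on the way to the transition state C3 has become more positive by 0.19 e: the largest such shift among the labelled atoms.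

Bond by bond, the Wiberg order (IAO basis, at B3LYP-D3(BJ)/def2-SVP) at the reactant end of the path, the transition state, the product end: C5-C4 0.02, 0.75, 0.92; C3-N9 0.01, 0.36, 0.85; C3-C5 1.71, 0.97, 0.93; C4-N9 2.87, 1.91, 1.75.

C5-C4 closes a ring of three carbons in the product as drawn: the methyl-bearing alkene carbon, the cyano carbon and the methylene link between them. C3-N9 closes the second ring of the product, made of three carbons and the nitrogen. For these two bonds, at the transition state C5-C4, which forms, has gone through 81% of its change in bond order, the most among the bonds that form or break, and C3-N9, which forms, through 42%, the least. The synchronicity at the transition state is 0.68: it is counted only over the bonds that form or break (C5-C4 and C3-N9), not over those that only change their order, and 1 would mean that all of them have gone through the same share of their change in bond order.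

The Wiberg orders of an atom's own changing bonds, summed at the reactant end of the path, then at the transition state, then at the product end: N9 (C3-N9 and C4-N9): 2.88, 2.27, 2.60, with its lowest value at the transition state; C3 (C3-N9 and C3-C5): 1.72, 1.33, 1.78, with its lowest value at the transition state. Where a labelled atom with two or more changing bonds is more negative at the transition state than at either end of the path, the sum of these bonds' orders is lowest at the transition state, by 0.10 or more against both ends, in 95 of every 100 such atoms in the steps computed for this set as this one was, neither lowest nor highest by that much in 5, and highest in 0; N9 belongs to the 95 with the lowest sum at the transition state.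

The four reacting atoms C3, C5, C4 and N9 form a ring of four atoms at the transition state, and for the climb to it the calculation gives a 99.4 kcal/mol barrier in electronic energy above the minimum at the reactant end of the path at ωB97M-V/def2-TZVP//B3LYP-D3(BJ)/def2-SVP in the gas phase.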